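In `C[C:2]1(C)[CH:1]=[CH:7][C:6](c2ccoc2)=[CH:4][S:3]1`, the saturated ring carbon C2 carries two methyl groups and is bonded to sulfur S3. The drawn ring has six atoms. C4, the ring carbon on the other side of S3, bears one hydrogen, and its neighbour C6 bears a furan ring, attached through a carbon that is not adjacent to the furan oxygen. C1 and C7 each bear one hydrogen and are joined by a double bond, as are C6 and C4. The step leads to `C[C:2](C)=[CH:1]/[CH:7]=[C:6](/c1ccoc1)[CH:4]=[S:3]`. As drawn, from left to right, this step is a six-electron ring opening of a 2H-thiopyran, in which the bond from sulfur to the saturated ring carbon breaks, to an open-chain thiocarbonyl compound with a cis middle double bond. S3-C2 breaks. S3-C4 rises to a double bond, and S3 is now a terminal sulfur bonded to C4 alone. C2-C1 rises to a double bond, with the two methyl groups now on an alkene end. C7-C6 also rises to a double bond. C1-C7 drops to a single bond, and C6-C4 drops to a single bond. The geometries come from B3LYP-D3(BJ)/def2-SVP; the barriers, electronic energies in the gas phase, count from the reactant at its lowest located minimum. +1.3 kcal/mol: by so much this step's barrier moves from M06-2X/def2-TZVP, 31.5 kcal/mol, to ωB97M-V/def2-TZVP, 32.8 kcal/mol. That move has a median of +1.2 kcal/mol in its class (290 steps computed alike) and runs from +0.8 kcal/mol to +1.4 kcal/mol in eight of ten: this step lies inside that span. What carries over to a next step computed alike is the barrier at M06-2X/def2-TZVP plus the class's median, with an allowance of 0.4 kcal/mol, as an estimate of the barrier at ωB97M-V/def2-TZVP: of the steps counted, eight of ten or more bear that out. Before anything is added, this step's two barriers stand 1.3 kcal/mol apart; the sum with the median is 32.7 kcal/mol, 0.1 kcal/mol the distance left: within the allowance. This step is itself among the 290 steps counted.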